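A first thought comes from the drawing alone: `C[CH:7](C)/[C:3](N)=[N:4]\[CH:6]=[CH2:2]>>C[CH:7](C)[CH2:2]/[CH:6]=[N:4]\[C-:3]=[NH2+]`. The forecaster reasoned that the isopropyl carbon C7 would leave C3 and reach C2 in a single event. C7 carries two methyl groups and is bonded to C3, which also bears an amino group and a double bond to N4; N4 is joined to C6, and C6 is doubly bonded to the terminal carbon C2. In the reaction C7-C2 forms and C7-C3 breaks, C6-C2 and C3-N4 drop to single bonds, and C6-N4 and the bond from C3 to the amino nitrogen rise to double bonds, while C3 ends up drawn as a carbanion beside a positively charged nitrogen.

The forecaster judged that this product stood for a carbene at C3 with an amino group on it. It concluded that such an end point would be strongly destabilized and that the step should be uphill. The forecaster inferred that the transition state would be late and product-like, with carbene character at C3 already largely developed. The forecaster thought that the two methyl groups on C7 might help a little by spreading charge during detachment. It thought that the amino group on C3 might also ease the emerging lone pair. The forecaster argued that the shift would still demand near rupture of a carbon-carbon single bond before the new bond was well formed. It judged that the vinyl terminus C2 would be a poor electrophilic acceptor. Those two demands were expected to set the barrier. Both partial bonds were expected to be long at the saddle point, with C7-C3 stretched the further and C7-C2 still distant from a normal single bond.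

The calculation locates a saddle point with a single imaginary frequency of 502i cm-1, and the path runs in one stage. For the energetics of the step, barriers are counted from the minimum at the reactant end of the path; unless something else is named they are given in electronic energy, in the gas phase, at ωB97M-V/def2-TZVP//B3LYP-D3(BJ)/def2-SVP. On the height of the climb, keeping the structures of the saddle point and of the minima on both sides as B3LYP-D3(BJ)/def2-SVP gave them, the barrier in electronic energy above the minimum at the reactant end of the path in the gas phase is 79.0 kcal/mol at B3LYP-D3(BJ)/def2-SVP, 84.1 kcal/mol at M06-2X/def2-TZVP and 84.1 kcal/mol at ωB97M-V/def2-TZVP. The blind forecast of 52.0 kcal/mol for the barrier in electronic energy above the minimum at the reactant end of the path at ωB97M-V/def2-TZVP//B3LYP-D3(BJ)/def2-SVP in the gas phase came out 32.1 kcal/mol too low. Between the two ends of the path the calculation has a 28.8 kcal/mol reaction energy in electronic energy between the minima at the two ends of the path at ωB97M-V/def2-TZVP//B3LYP-D3(BJ)/def2-SVP in the gas phase.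

The breaking bond is the next question. The starting molecule holds a C7-C3 distance of 1.53 Å at the reactant end of the path. The optimised structure of the saddle point has a C7-C3 distance of 2.34 Å at the transition state. The forecast of 2.25 Å for C7-C3 came out 0.09 Å too short, which counts as a hit. The new bond is read from the other end of the path, where the computed product has a C7-C2 distance of 1.54 Å at the product end of the path. Back at the saddle point, the structure has a C7-C2 distance of 2.21 Å at the transition state. The forecast of 2.15 Å for C7-C2 came out 0.06 Å too short, which counts as a hit. Placed side by side, C7-C3 at the transition state, 2.34 Å, is longer than C7-C2, 2.21 Å.

Lengths give the geometry of the saddle point; bond orders and charges give its electrons, and here the charges are IAO charges and the bond orders are of Wiberg's kind, in the IAO basis, at B3LYP-D3(BJ)/def2-SVP. The two bonds to the migrating carbon appear as C7-C2 with a bond order of 0.45 at the transition state and C7-C3 with a bond order of 0.35. Along the chain the saddle point has C6-C2 with a bond order of 1.42 and C6-N4 with a bond order of 1.40. The carbon that is left behind carries C3 with a charge of 0.27 e at the reactant end of the path and C3 with a charge of 0.09 e at the transition state. The receiving terminus carries C2 with a charge of -0.37 e at the reactant end of the path and C2 with a charge of -0.30 e at the transition state. The migrating carbon carries C7 with a charge of -0.12 e at the reactant end of the path and C7 with a charge of -0.10 e at the transition state. In the motion across the saddle point, of the stretching of the two forming and breaking bonds in the imaginary mode, C7-C2 makes up 68%. The counterpart of that figure is plain as well: of the stretching of the two forming and breaking bonds in the imaginary mode, C7-C3 makes up 32%.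

What remains is the position of the saddle point along the path. C7-C2 has made 45% of its change in bond order at the transition state, and C7-C3 has made 64% of its change in bond order. The two forming and breaking bonds have made 54% of their change in bond order on average. The blind forecast that the transition state would be late does not hold: the transition state is central.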